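Which bonds change in `CC(=O)[C-:3]([N+:6](c1c(F)c(F)c(F)c(F)c1F)=[CH2:2])[C:5](C)=[O:9]>>CC(=O)[C:3]1=[C:5](C)[O:9][CH2:2][N:6]1c1c(F)c(F)c(F)c(F)c1F`, and how high is the barrier for that change?

Start with C2-O9: that is the one new bond, and it joins the methylene carbon C2 to the carbonyl oxygen O9. Nothing in the drawing breaks outright, yet three further bonds change their order. C3-C5 rises to a double bond, N6-C2 drops to a single bond, and C5-O9 drops to a single bond as well.

Now read the reactant atom by atom. N6 carries the pentafluorophenyl group and a formal plus charge, and it is double-bonded to the methylene carbon C2. C3, next to it, carries a formal minus charge and two acetyl groups. One of those acetyl groups supplies C5 and O9; the other plays no part in the bond changes and stays on C3 in the product. So the atoms run in a chain, C2, N6, C3, C5, O9, and its two ends are the atoms that meet.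

Curved arrows make the bookkeeping plain. The lone pair on C3 moves into C3-C5, the pi pair of C5-O9 moves out to O9 and on into C2-O9, and the pi pair of N6-C2 comes to rest on N6. The formal plus on N6 and the formal minus on C3 cancel, and the product carries no formal charge.

The product is a five-membered ring, running N6, C2, O9, C5, C3 and back to N6. It holds the double bond C3-C5, with the methyl group on C5, the acetyl group on C3 and the pentafluorophenyl group on N6. How high the barrier stands is a question for the calculation.

Each number in a solvent rests on single points at the gas-phase geometries, in electronic energy at B3LYP-D3(BJ)/def2-SVP, and is set against the gas phase; the barrier is counted from the minimum at the reactant end of the path; up to 0.5 kcal/mol counts as about the same. The calculation finds a barrier of 1.4 kcal/mol in the gas phase for this ring closure. At the saddle point of the step, the carbonyl of the acetyl group that stays on C3 is s-trans to the forming double bond C3-C5. The conductor-like model raises the barrier by 0.7 kcal/mol in acetonitrile and raises it by 0.4 kcal/mol in toluene: the second counts as about the same as in the gas phase. SMD raises the barrier by 0.3 kcal/mol in acetonitrile and lowers it by 0.1 kcal/mol in toluene: both count as about the same as in the gas phase. For each solvent the two continuum models, the conductor-like one and SMD, give barriers within 0.5 kcal/mol of each other. The pentafluorophenyl group on N6 keeps its ring as drawn on both sides of the step. By charge is meant the IAO charge. The labelled atoms are the methylene carbon C2, the nitrogen N6, the carbon C3 between N6 and C5, and the carbonyl carbon C5 with its oxygen O9; at them C2-O9 forms, C3-C5 rises to a double bond, and N6-C2 and C5-O9 each drop to a single bond. Signs aside, the labelled atoms bear 0.16 e less charge at the transition state than at the reactant end of the path. Of every 100 steps computed alike whose labelled atoms bear over 0.10 e less charge, signs aside, at the transition state, acetonitrile in the conductor-like model lowers the barrier in 31, leaves it about the same in 35 and raises it in 34: this step is one of the 34 with the higher barrier; in SMD acetonitrile leaves this step's barrier about the same.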